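Notes to self on a pair of ring contractions. What the drawings give: the methyl member is `C=[C:8]1[N:2]=[CH:7]N=[C:3]1C>>C=[C:8]=[N:2][CH:7]1N=[C:3]1C`, the hydrogen member is `C=[C:8]1[N:2]=[CH:7]N=[CH:3]1>>C=[C:8]=[N:2][CH:7]1N=[CH:3]1`. In both reactants a five-membered ring holds C8, N2, C7, an unlabelled nitrogen and C3, and C8 carries an exocyclic methylene group. C3-C8 breaks and C3-C7 forms, so the product has a three-membered ring of C7, the unlabelled nitrogen and C3, with the chain from N2 through C8 to the methylene hanging off C7. The reacting atoms C8, N2, C7 and C3 make a ring of four at the saddle point.

The one change sits on C3: a methyl group in one member, a hydrogen in the other. C3 is the atom that takes part in both the breaking and the forming bond, so the group is directly on a reacting atom.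

The forecaster reasoned that C3 would be the most disturbed atom at the saddle point and that its substituent should matter directly. It reasoned that C3 would be short of electrons while bridged between C8 and C7, and that a methyl group should stabilise such a centre by donation. The forecaster thought that the more substituted imine carbon of the product should profit too. Some cost from packing the extra group into the bridged arrangement was expected to be outweighed by the electronic gain. The forecaster concluded that the effect should stay limited, since it pictured only partial charge at C3.

Convention for the energies: barriers are counted from the reactant as the data set optimised it on its own; unless something else is named they are given in electronic energy, in the gas phase, at B3LYP-D3/TZVP. The energies are the RGD1 data set's own, at B3LYP-D3/TZVP; the set assigned each saddle point to its reaction with a trained classifier and reports no path followed from any of them at a DFT level; bond orders and charges are ours, at B3LYP-D3(BJ)/def2-SVP on the data set's geometries. For the pair the calculation gives that the barrier in electronic energy at B3LYP-D3/TZVP in the gas phase (above the reactant as the data set optimised it on its own) of the methyl member lies 2.2 kcal/mol below that of the hydrogen member. On which member comes out where: the blind forecast that the methyl member would have the lower barrier holds: the barrier in electronic energy at B3LYP-D3/TZVP in the gas phase (above the reactant as the data set optimised it on its own) for the hydrogen member, 98.4 kcal/mol, is higher than that for the methyl member, 96.2 kcal/mol. On the size of the gap: the blind forecast of 1.5 kcal/mol for the gap by which the methyl member would lie below the other, both barriers taken in electronic energy at B3LYP-D3/TZVP in the gas phase (above the reactant as the data set optimised it on its own), came out 0.7 kcal/mol too small, which counts as a hit.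

Now the two saddle points, bond by bond. A word on terms: by bond order is meant the Wiberg bond order in the IAO basis, at B3LYP-D3(BJ)/def2-SVP on the data set's geometries. The breaking bond is the one to ask about at the start, and the calculation gives that C3-C8 at the transition state of the methyl member, 2.54 Å, is shorter than C8-C3 at the transition state of the hydrogen member, 2.64 Å. For the forming bond, C7-C3 at the transition state of the hydrogen member, 1.97 Å, and C3-C7 at the transition state of the methyl member, 1.94 Å, are about the same. Within each member: at the transition state of the methyl member, C3-C8 is further along than C3-C7, and C8-C3 is further along than C7-C3 at the transition state of the hydrogen member. On overall progress, the mean share of their change in bond order that the two forming and breaking bonds have made at the transition state of the hydrogen member, 65%, and that at the transition state of the methyl member, 65%, are about the same. On how evenly the two bonds change, the synchronicity at the transition state of the hydrogen member, 0.69, and that at the transition state of the methyl member, 0.73, are about the same. On position, the calculation finds that the transition state is late in both members. What remains is the product side, where the calculation gives that the reaction energy in electronic energy at B3LYP-D3/TZVP in the gas phase (between the molecules of the two sides, each as the data set optimised it on its own) for the methyl member, 48.0 kcal/mol, is lower than that for the hydrogen member, 51.2 kcal/mol.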